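Which bonds change between the labelled atoms in the step `COCc1cccc[c:2]1-[c:9]1[n:7][o:3][c:4](=O)[o:6]1>>COCc1cccc[c:2]1[N:7]=[C:9]=[O:6].O=[C:4]=[O:3]`, and what barrier does the calculation give for it?

C2 is a carbon of a benzene ring, and it bears the heterocycle through C2-C9. The ring carbon next to C2 bears a methoxymethyl group, a methylene joined to the oxygen of a methyl ether. The other four positions of the benzene ring carry hydrogen. The step drawn here, read from left to right, is a loss of carbon dioxide from a dioxazolone to an isocyanate (the Lossen type).

The heterocycle of the reactant has five ring atoms: around the ring run C9, N7, O3, C4 and O6. C9 bears the aryl group and has N7 and O6 as its ring neighbours. C4 bears a carbonyl oxygen outside the ring and has O3 and O6 as its ring neighbours.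

Three bonds break and one forms. N7-O3 breaks and C4-O6 breaks; these two cuts split the ring into one fragment of C9, N7 and O6 and another of C4, O3 and the carbonyl oxygen. C2-C9 breaks and C2-N7 forms, and the aryl group passes from C9 to N7. C9-O6 rises to a double bond, and O3-C4 rises to a double bond.

What is new in `COCc1cccc[c:2]1[N:7]=[C:9]=[O:6]` is the isocyanate group on C2, with C9 bearing N7 and O6 and nothing else; the methoxymethyl group stays on its ring carbon next to C2. What is new in `O=[C:4]=[O:3]` is a free molecule of carbon dioxide, in which C4 bears O3 and the former carbonyl oxygen.

Gas phase, electronic energies, barriers from the reactant at its lowest located minimum; the geometries come from B3LYP-D3(BJ)/def2-SVP. +2.9 kcal/mol: by so much this step's barrier moves from B3LYP-D3(BJ)/def2-SVP, 41.5 kcal/mol, to ωB97M-V/def2-TZVP, 44.4 kcal/mol. Over 132 steps of the class, computed alike, that change has a median of +3.4 kcal/mol; its middle eight tenths run from +2.7 kcal/mol to +4.7 kcal/mol: this step lies inside that span. Add the class's median to a barrier at B3LYP-D3(BJ)/def2-SVP: in eight of ten or more of these steps the sum lay within 1.3 kcal/mol of the barrier at ωB97M-V/def2-TZVP; on a next step of the class allow for as much. Held against this step: the sum, 44.9 kcal/mol, lies 0.5 kcal/mol from the barrier at ωB97M-V/def2-TZVP, 44.4 kcal/mol: inside the allowance.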